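The ring of atoms in which the bonds change holds five atoms at the saddle point, whose shape is exo with respect to the trifluoromethyl group, in this step: `CC(C)/[CH:4]=[S+:8]/[O-:9].C[C:6](C)=[CH:5]C(F)(F)F>>CC(C)[C@H:4]1[S:8][O:9][C:6](C)(C)[C@@H:5]1C(F)(F)F`. The step drawn here, read from left to right, is a 1,3-dipolar cycloaddition of a sulfine (a thiocarbonyl oxide) to an alkene. This sulfine has two forms, and this step starts from the one with the larger group on carbon across from the oxygen; its barrier and reaction energy count from that form alone.

Which atoms make up that ring? C4, S8 and O9 come from the sulfine `CC(C)/C=[S+]/[O-]`, and C5 and C6 come from the alkene `CC(C)=CC(F)(F)F`.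

What sits on them as drawn? In the sulfine, C4 bears one hydrogen and an isopropyl group, a double bond joins it to S8, S8 carries the formal positive charge, and O9, bound to S8 alone, carries the formal negative charge. In the alkene, C6 bears two methyl groups, and C5 bears one hydrogen and the trifluoromethyl group.

Which bonds change? Two bonds form. C4-C5 forms between the sulfine carbon and the alkene carbon that bears the trifluoromethyl group, and O9-C6 forms between the oxygen and the carbon with the two methyl groups. C4-S8 drops to a single bond, and C5-C6 drops to a single bond.

What is new in the product `CC(C)[C@H:4]1[S:8][O:9][C:6](C)(C)[C@@H:5]1C(F)(F)F`? Its ring, in which S8 and O9 stand uncharged between C4 and C6, and in which C4, C5 and C6 are each saturated.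

In this class two molecules meet at the saddle point; its barriers here are measured from the separated molecules, at B3LYP-D3(BJ)/def2-SVP, on that level's own geometries and harmonic frequencies, each gas ideal at 1 atm, 298.15 K. From electronic to Gibbs free energy a barrier adds three changes: zero-point energy, thermal enthalpy, and entropy times minus the temperature. In electronic energy the barrier is 3.7 kcal/mol, in free energy 19.4 kcal/mol: this step's correction comes to +15.7 kcal/mol. Two molecules become one unit at the saddle point, so free motion turns into vibration: the entropy term alone comes to +14.9 kcal/mol. +14.9 kcal/mol is the median correction over 491 of the class's steps, and +14.0 kcal/mol to +15.8 kcal/mol holds four in five of them; the step told here lies inside that range. To estimate a further step of this class, add 14.9 kcal/mol to its electronic barrier and expect to be within 0.9 kcal/mol, as for at least four in five counted steps. Here: 18.6 kcal/mol by the sum, 19.4 kcal/mol by the calculation: 0.8 kcal/mol apart, inside the margin. A basis as small as def2-SVP describes oxidised sulfur poorly. B3LYP-D3(BJ)/def2-SVP puts this step's electronic barrier too low: on the same geometries ωB97M-V/def2-TZVP gives 16.1 kcal/mol.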